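Start with the drawing and read off the groups on the reacting atoms: `C/[N+:7]([CH2-:3])=[CH:8]/[C:5](C)=[O:1].CO[C:2]#[C:9]C>>CO[C:2]1=[C:9](C)[CH2:3][N:7](C)[C@@H:8]1[C:5](C)=[O:1]`. On the left you have two partners. The first, `[CH2-:3]/[N+:7](C)=[CH:8]\[C:5](C)=[O:1]`, has N7 at its centre, with a methyl group on it and the formal positive charge. N7 links two carbons. C3 is a methylene end carrying the formal negative charge. C8 is tied to N7 by a double bond, holds one hydrogen and bears an acetyl group, whose carbonyl carbon is C5 and whose oxygen is O1. The second partner, `C[C:9]#[C:2]OC`, is an alkyne: C2 carries a methoxy group, C9 carries a methyl group, and the triple bond joins these two atoms.

The step drawn here, read from left to right, is a 1,3-dipolar cycloaddition of an azomethine ylide to an alkyne.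

Now compare the two sides of the arrow. Two new bonds form, C8-C2 and C3-C9, while C2-C9 drops to a double bond and N7-C8 drops to a single bond. The product, `CO[C:2]1=[C:9](C)[CH2:3][N:7](C)[C@@H:8]1[C:5](C)=[O:1]`, holds a five-membered ring with no formal charges left. In that ring you find the methoxy group still on C2, the methyl group still on C9 and the acetyl group still on C8, and N7 keeps its methyl group.

Two things are open for you now: where the transition state lies on the path, and how the two new bonds share the way. So walk along the path from the reactant end, with two conventions in hand. Unless something else is named, an energy here is an electronic energy at B3LYP-D3(BJ)/def2-SVP in the gas phase and a barrier is counted from the complex of the two partners. By bond order is meant the Wiberg bond order in the IAO basis.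

Where does the transition state lie? The transition state comes at 31% of the stretch of the path in which the bonds change. Look at C8-C2 and C3-C9 there: the point at 31% of the stretch of the path in which the bonds change has an electronic energy at B3LYP-D3(BJ)/def2-SVP in the gas phase of 12.8 kcal/mol above the complex of the two partners, with 2.38 Å for C8-C2 (bond order 0.21), 2.45 Å for C3-C9 (0.22). The calculation assigns this transition state a barrier of 12.8 kcal/mol in electronic energy above the complex of the two partners at B3LYP-D3(BJ)/def2-SVP in the gas phase. Next to it stands a barrier of 13.5 kcal/mol in electronic energy above the complex of the two partners at ωB97M-V/def2-TZVP//B3LYP-D3(BJ)/def2-SVP in the gas phase.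

How far have the two forming bonds come at that saddle point? At the transition state the two forming bonds stand, on average, at 21% of their change in bond order; under 40% counts as early and over 60% as late, so it is early; the per cent of the stretch measures something else, the place on the way. Which of the two has come further? C3-C9 and C8-C2 are about equally far along at the transition state. And along the path, do they change together or one after the other? Along the path C3-C9 and C8-C2 change together. The path has a single stage.

Now walk on and look at C8-C2 and C3-C9 once more: the point at 98% of the stretch of the path in which the bonds change has an electronic energy at B3LYP-D3(BJ)/def2-SVP in the gas phase of 47.5 kcal/mol below the complex of the two partners, with 1.60 Å for C8-C2 (bond order 0.91), 1.57 Å for C3-C9 (0.96). The path goes on beyond the point at 98% of that stretch: the energy there is still 14.5 kcal/mol above the minimum at the product end of the path. The step as a whole has a reaction energy of -62.0 kcal/mol in electronic energy between the minima at the two ends of the path at B3LYP-D3(BJ)/def2-SVP in the gas phase.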